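Look at the hydrogen member as drawn, `C[O:7][C:3](C)(C)[CH2:9][NH2:1]`, and then at the whole step, `C[O:7][C:3](C)(C)[CH2:9][NH2:1]>>C[O:7][CH2:9][C:3](C)(C)[NH2:1]`. The methoxy oxygen O7 sits on C3, a carbon that also bears two methyl groups. The amine nitrogen N1 sits on the neighbouring methylene carbon C9. The two heteroatoms trade places: C3-N1 forms and C9-O7 forms, while C3-O7 breaks and C9-N1 breaks. The reacting atoms form a ring of four atoms at the saddle point.

What is changed in the amino member, `C[O:7][C:3](C)(C)[CH2:9][NH:1]N`? One hydrogen on N1 is replaced by an amino group. The new group stands directly on a reacting atom, the nitrogen that gives up one carbon and takes the other.

What would you say from the drawings alone? The forecaster pictured N1 bridging both carbons and becoming partly positive on the way. It mistakenly reasoned that the lone pair of the attached amino group could spread that charge over two nitrogens, though a bridging, ammonium-like N1 has no empty orbital to accept that pair. It thought that N1 of the amino member would also give its electrons to C3 with greater ease as the oxygen departs. The forecaster expected the amino member to have the lower barrier, and it expected the gap to stay small.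

A word on conventions: unless something else is named, an energy here is an electronic energy at ωB97M-V/def2-TZVP on geometries from B3LYP-D3(BJ)/def2-SVP in the gas phase, and a barrier is counted from the minimum at the reactant end of the path. On the direction, the blind forecast that the amino member would have the lower barrier holds: the barrier in electronic energy above the minimum at the reactant end of the path at ωB97M-V/def2-TZVP//B3LYP-D3(BJ)/def2-SVP in the gas phase for the hydrogen member, 81.2 kcal/mol, is higher than that for the amino member, 79.7 kcal/mol. The blind forecast of 3.0 kcal/mol for the gap by which the amino member would lie below the other, both barriers taken in electronic energy above the minimum at the reactant end of the path at ωB97M-V/def2-TZVP//B3LYP-D3(BJ)/def2-SVP in the gas phase, came out 1.5 kcal/mol too large, which counts as a hit. Said from one member to the other, the barrier in electronic energy above the minimum at the reactant end of the path at ωB97M-V/def2-TZVP//B3LYP-D3(BJ)/def2-SVP in the gas phase of the amino member lies 1.5 kcal/mol below that of the hydrogen member.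

Now to the two saddle points, bond by bond; by bond order is meant the Wiberg bond order in the IAO basis, at B3LYP-D3(BJ)/def2-SVP. The changed group stands on N1. You ask about the new bond to nitrogen against the old one: at the transition state of the hydrogen member, C9-N1 is less advanced than C3-N1, and at the transition state of the amino member, C9-N1 is less advanced than C3-N1. How does the departing oxygen compare? At the transition state of the hydrogen member, C3-N1 is less advanced than C3-O7, and at the transition state of the amino member, C3-N1 is less advanced than C3-O7. Next come the two oxygen contacts: C3-O7 at the transition state of the hydrogen member, 2.38 Å, is longer than C9-O7, 2.29 Å, and C3-O7 at the transition state of the amino member, 2.39 Å, is longer than C9-O7, 2.28 Å. Setting the members side by side, the two members are about the same in the C3-N1 distance, the C9-O7 distance, the C3-O7 distance, the C9-N1 distance, the share of its change in bond order that C3-N1 has made, the share of its change in bond order that C9-O7 has made, the share of its change in bond order that C3-O7 has made and the share of its change in bond order that C9-N1 has made, all at the transition state. On the path as a whole, the transition state is central in both members. Where does the step end? In the calculation, the reaction energy in electronic energy between the minima at the two ends of the path at ωB97M-V/def2-TZVP//B3LYP-D3(BJ)/def2-SVP in the gas phase for the hydrogen member, -1.8 kcal/mol, and that for the amino member, -1.2 kcal/mol, are about the same.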